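You asked: how high is the barrier of this step, when one saddle point can be quoted as several numbers? Let us begin with what sits on the reacting atoms in `COC[CH:3]=[CH2:10].Fc1cc(F)cc([C:2](=[O:5])[O:4][OH:7])c1>>COC[C@H:3]1[CH2:10][O:7]1.Fc1cc(F)cc([C:2]([OH:5])=[O:4])c1`. C3 carries a methoxymethyl group, and C10 is a bare methylene end. In the peracid, O7 holds H7 and is tied to O4. O4 is tied to the carbonyl carbon C2, which also carries O5 and a ring with two meta fluorine atoms. As drawn, C10-O7, C3-O7 and H7-O5 form, while O7-H7 and O7-O4 break.

As drawn, from left to right, this step is an epoxidation of an alkene by a peracid (the Prilezhaev reaction).

The forecaster reasoned that the ether oxygen could not donate into the double bond and would make the alkene slightly less nucleophilic. It reasoned that this should raise the barrier a little. The forecaster thought that the two fluorine atoms would make the peracid a better oxygen donor, which should lower the barrier somewhat. The forecaster expected the two effects to roughly offset, leaving a barrier close to that of a generic peracid with a simple terminal alkene. It reasoned that trading the weak oxygen-oxygen bond and the alkene pi bond for two strong carbon-oxygen bonds should release energy, and that the stabilized fluorinated acid should release slightly more.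

Now we need a common footing for the numbers. Barriers are counted from the separated molecules; unless something else is named they are given in electronic energy, in the gas phase, at ωB97M-V/def2-TZVP//B3LYP-D3(BJ)/def2-SVP.

How high is the saddle point, then? The calculation puts it at a barrier of 20.0 kcal/mol in electronic energy above the separated molecules at ωB97M-V/def2-TZVP//B3LYP-D3(BJ)/def2-SVP in the gas phase. The blind forecast of 17.0 kcal/mol for the barrier in electronic energy above the separated molecules at ωB97M-V/def2-TZVP//B3LYP-D3(BJ)/def2-SVP in the gas phase came out 3.0 kcal/mol too low.

Now let us walk through the other kinds of energy. The first refinement brings a barrier of 20.1 kcal/mol in electronic energy with zero-point energy above the separated molecules at ωB97M-V/def2-TZVP//B3LYP-D3(BJ)/def2-SVP in the gas phase. Enthalpy comes next, with a barrier of 20.0 kcal/mol in enthalpy above the separated molecules at ωB97M-V/def2-TZVP//B3LYP-D3(BJ)/def2-SVP in the gas phase. Free energy follows, with a barrier of 31.8 kcal/mol in free energy (harmonic, 1 atm) above the separated molecules at ωB97M-V/def2-TZVP//B3LYP-D3(BJ)/def2-SVP in the gas phase. Treating the low modes separately brings a barrier of 33.3 kcal/mol in free energy (low modes after Grimme, 1 atm) above the separated molecules at ωB97M-V/def2-TZVP//B3LYP-D3(BJ)/def2-SVP in the gas phase.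

One choice remains. The standard state says at what pressure or concentration of each molecule a free energy is counted, and for dissolved molecules it is a fixed concentration. With harmonic modes, that choice brings a barrier of 29.9 kcal/mol in free energy (harmonic, 1 M) above the separated molecules at ωB97M-V/def2-TZVP//B3LYP-D3(BJ)/def2-SVP in the gas phase. Both treatments at once bring a barrier of 31.4 kcal/mol in free energy (low modes after Grimme, 1 M) above the separated molecules at ωB97M-V/def2-TZVP//B3LYP-D3(BJ)/def2-SVP in the gas phase.

Where does the step lead? The path ends with a reaction energy in electronic energy between the minima at the two ends of the path at B3LYP-D3(BJ)/def2-SVP in the gas phase that comes to -54.6 kcal/mol. The same two minima show a reaction energy in electronic energy between the minima at the two ends of the path at ωB97M-V/def2-TZVP//B3LYP-D3(BJ)/def2-SVP in the gas phase that comes to -55.8 kcal/mol. The separated molecules show a reaction energy in electronic energy between the separate, relaxed molecules of the two sides at ωB97M-V/def2-TZVP//B3LYP-D3(BJ)/def2-SVP in the gas phase that comes to -50.4 kcal/mol. The blind forecast of -52.0 kcal/mol for the reaction energy in electronic energy between the separate, relaxed molecules of the two sides at ωB97M-V/def2-TZVP//B3LYP-D3(BJ)/def2-SVP in the gas phase came out 1.6 kcal/mol too low, which counts as a hit.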